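`C[CH2:8][OH:3].C1COC([C:1](C2CC2)=[O:4])O1`

The carbonyl carbon C1 of the ketone carries a cyclopropyl group on one side and the acetal carbon of a dioxolane ring on the other. In ethanol, C8 carries a methyl group, the hydroxyl oxygen O3 and H8. The reaction as drawn is `C[CH2:8][OH:3].C1COC([C:1](C2CC2)=[O:4])O1>>C[CH:8]=[O:3].C1COC([C@H:1](C2CC2)[OH:4])O1`.

Which bonds have to change? The step drawn here, read from left to right, is an uncatalysed transfer of two hydrogens from an alcohol to a carbonyl group. H8-C1 forms and H3-O4 forms, while H8-C8 breaks and O3-H3 breaks. C8-O3 rises to a double bond, and C1-O4 drops to a single bond.

How hard should this be, judged from the structures alone? The forecaster reasoned that the step would be demanding without a metal or acid to polarise the carbonyl. It reasoned that the carbon-hydrogen bond of the alcohol would have to break while the proton moved along with it. The forecaster expected the acetal group to offer limited relief.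

And where should the step end? The forecaster reasoned that ethanol would be a poor donor because acetaldehyde would be a less stabilised carbonyl than a ketone. The cyclopropyl group should stabilise the ketone, and the withdrawing acetal group should destabilise it. The forecaster expected the step to end close to thermoneutral, slightly uphill.

How high is the saddle point? Unless the sentence names something else, read every energy as electronic energy at ωB97M-V/def2-TZVP on geometries from B3LYP-D3(BJ)/def2-SVP in the gas phase and every barrier as measured from the separated molecules. The step has to cross a barrier of 27.8 kcal/mol at ωB97M-V/def2-TZVP//B3LYP-D3(BJ)/def2-SVP in the gas phase, in electronic energy, above the separated molecules. The blind forecast of 38.0 kcal/mol for the barrier in electronic energy above the separated molecules at ωB97M-V/def2-TZVP//B3LYP-D3(BJ)/def2-SVP in the gas phase proved 10.2 kcal/mol too high.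

What becomes of that number in other kinds of energy? Zero-point energy brings a barrier of 24.8 kcal/mol at ωB97M-V/def2-TZVP//B3LYP-D3(BJ)/def2-SVP in the gas phase, in electronic energy with zero-point energy, above the separated molecules. Enthalpy gives a barrier of 24.0 kcal/mol at ωB97M-V/def2-TZVP//B3LYP-D3(BJ)/def2-SVP in the gas phase, in enthalpy, above the separated molecules. The free energy of activation is the difference in free energy between the saddle point and the separated molecules. The harmonic treatment comes to a barrier of 37.6 kcal/mol at ωB97M-V/def2-TZVP//B3LYP-D3(BJ)/def2-SVP in the gas phase, in free energy (harmonic, 1 atm), above the separated molecules. The treatment of the low modes gives a barrier of 37.9 kcal/mol at ωB97M-V/def2-TZVP//B3LYP-D3(BJ)/def2-SVP in the gas phase, in free energy (low modes after Grimme, 1 atm), above the separated molecules. A change of standard state gives a barrier of 35.7 kcal/mol at ωB97M-V/def2-TZVP//B3LYP-D3(BJ)/def2-SVP in the gas phase, in free energy (harmonic, 1 M), above the separated molecules, and the same change with the low modes treated gives a barrier of 36.0 kcal/mol at ωB97M-V/def2-TZVP//B3LYP-D3(BJ)/def2-SVP in the gas phase, in free energy (low modes after Grimme, 1 M), above the separated molecules.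

What do other levels give on the same geometries? On the geometries optimised at B3LYP-D3(BJ)/def2-SVP, the saddle point's and those of the minima on both sides, the barrier in electronic energy above the separated molecules in the gas phase comes to 18.6 kcal/mol at B3LYP-D3(BJ)/def2-SVP, 16.2 kcal/mol at PBE0-D3(BJ)/def2-SVP, 27.2 kcal/mol at ωB97X-D/6-311+G(d,p) and 27.8 kcal/mol at ωB97M-V/def2-TZVP. With B3LYP-D3(BJ)/def2-SVP as the reference, PBE0-D3(BJ)/def2-SVP//B3LYP-D3(BJ)/def2-SVP gives a barrier, counted from the separated molecules, that is 2.4 kcal/mol lower, in electronic energy in the gas phase. On the same footing, with B3LYP-D3(BJ)/def2-SVP as the reference, ωB97X-D/6-311+G(d,p)//B3LYP-D3(BJ)/def2-SVP gives a barrier, counted from the separated molecules, that is 8.6 kcal/mol higher, in electronic energy in the gas phase.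

What does a continuum around the molecules do? Going from the gas phase to a conductor-like polarizable continuum model of acetonitrile at B3LYP-D3(BJ)/def2-SVP, in electronic energy, raises the barrier, counted from the separated molecules, by 2.6 kcal/mol, and going from the gas phase to the SMD (solvation model based on density) continuum model of acetonitrile at B3LYP-D3(BJ)/def2-SVP, in electronic energy, raises the barrier, counted from the separated molecules, by 2.1 kcal/mol. For the second solvent, going from the gas phase to a conductor-like polarizable continuum model of toluene at B3LYP-D3(BJ)/def2-SVP, in electronic energy, raises the barrier, counted from the separated molecules, by 1.5 kcal/mol, and going from the gas phase to the SMD (solvation model based on density) continuum model of toluene at B3LYP-D3(BJ)/def2-SVP, in electronic energy, raises the barrier, counted from the separated molecules, by 1.5 kcal/mol.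

Where does the step lead? The calculation finds a 4.5 kcal/mol reaction energy at B3LYP-D3(BJ)/def2-SVP in the gas phase, in electronic energy, between the minima at the two ends of the path. The path also shows a 3.3 kcal/mol reaction energy at ωB97M-V/def2-TZVP//B3LYP-D3(BJ)/def2-SVP in the gas phase, in electronic energy, between the minima at the two ends of the path. The two sides have a 0.4 kcal/mol reaction energy at ωB97M-V/def2-TZVP//B3LYP-D3(BJ)/def2-SVP in the gas phase, in electronic energy, between the separate, relaxed molecules of the two sides. The blind forecast of 2.0 kcal/mol for the reaction energy in electronic energy between the separate, relaxed molecules of the two sides at ωB97M-V/def2-TZVP//B3LYP-D3(BJ)/def2-SVP in the gas phase proved 1.6 kcal/mol too high, which counts as a hit.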